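The bonds to be made can be read from the reaction as drawn, `C/[CH:9]=[N+:8](/C)[O-:5].CCOC(=O)C[C:1]#[CH:4]>>CCOC(=O)C[C:1]1=[CH:4][O:5][N:8](C)[C@H:9]1C`: C9-C1 and O5-C4 form. No bond breaks as drawn. C9-N8, a double bond on the left, drops to a single bond, and C1-C4, a triple bond on the left, drops to a double bond.

What do these atoms carry? On the left, C9 bears a methyl group and one hydrogen and is joined to N8. That nitrogen bears the second methyl group, a formal positive charge and O5, which has a formal negative charge. In the other molecule, C4 bears a hydrogen at the end of the chain, and C1 bears the methylene group that leads to the ester group. On the right, C1, C4, O5, N8 and C9 stand in one ring.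

Which kind of step is this? The step drawn here, read from left to right, is a 1,3-dipolar cycloaddition of a nitrone to an alkyne. At the transition state the reacting atoms form a ring of five atoms.

Where was that saddle point found? The saddle point and the minima on both sides were optimised at B3LYP-D3(BJ)/def2-SVP, in the gas phase. The levels PBE0-D3(BJ)/def2-SVP, ωB97M-V/def2-TZVP and ωB97X-D/def2-TZVP are single points on those geometries. What does each of these levels do to the barrier, how high is the barrier at each, and what becomes of the reaction energy? Unless something else is named, barriers are counted from the separated molecules and given in electronic energy, in the gas phase, at B3LYP-D3(BJ)/def2-SVP.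

What does a change of functional do when the basis set stays? The level PBE0-D3(BJ)/def2-SVP keeps the basis set of the optimisation and replaces the functional. In electronic energy in the gas phase, the change from B3LYP-D3(BJ)/def2-SVP to PBE0-D3(BJ)/def2-SVP//B3LYP-D3(BJ)/def2-SVP lowers the barrier, counted from the separated molecules, by 1.1 kcal/mol.

The two remaining levels replace the basis set as well. What does each of them do to the barrier? In electronic energy in the gas phase, the change from B3LYP-D3(BJ)/def2-SVP to ωB97M-V/def2-TZVP//B3LYP-D3(BJ)/def2-SVP raises the barrier, counted from the separated molecules, by 5.7 kcal/mol. For the remaining level, in electronic energy in the gas phase, the change from B3LYP-D3(BJ)/def2-SVP to ωB97X-D/def2-TZVP//B3LYP-D3(BJ)/def2-SVP raises the barrier, counted from the separated molecules, by 8.1 kcal/mol.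

How high, then, is the barrier itself? The calculation starts from a 7.7 kcal/mol barrier at B3LYP-D3(BJ)/def2-SVP in the gas phase, in electronic energy, above the separated molecules. The single point that keeps the basis set gives a 6.6 kcal/mol barrier at PBE0-D3(BJ)/def2-SVP//B3LYP-D3(BJ)/def2-SVP in the gas phase, in electronic energy, above the separated molecules. Next stands a 13.4 kcal/mol barrier at ωB97M-V/def2-TZVP//B3LYP-D3(BJ)/def2-SVP in the gas phase, in electronic energy, above the separated molecules. The series of barriers closes with a 15.8 kcal/mol barrier at ωB97X-D/def2-TZVP//B3LYP-D3(BJ)/def2-SVP in the gas phase, in electronic energy, above the separated molecules.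

And what separates the two sides of the drawn reaction? For the whole step the optimisation level has a reaction energy of -50.3 kcal/mol at B3LYP-D3(BJ)/def2-SVP in the gas phase, in electronic energy, between the separate, relaxed molecules of the two sides. The single point that keeps the basis set comes to a reaction energy of -57.4 kcal/mol at PBE0-D3(BJ)/def2-SVP//B3LYP-D3(BJ)/def2-SVP in the gas phase, in electronic energy, between the separate, relaxed molecules of the two sides. Next stands a reaction energy of -50.2 kcal/mol at ωB97M-V/def2-TZVP//B3LYP-D3(BJ)/def2-SVP in the gas phase, in electronic energy, between the separate, relaxed molecules of the two sides. The series closes with a reaction energy of -48.0 kcal/mol at ωB97X-D/def2-TZVP//B3LYP-D3(BJ)/def2-SVP in the gas phase, in electronic energy, between the separate, relaxed molecules of the two sides.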